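Look at what is drawn, `N#CC[C:8]#[C:5][CH2:7][O:2][CH:9]=[CH2:3]>>N#CC[C:8]([CH2:3][CH:9]=[O:2])=[C:5]=[CH2:7]`, and begin with the groups at the atoms that react. C8 is one end of a carbon-carbon triple bond, and it bears a cyanomethyl group: a methylene carrying the cyano group. C5, the other end of that triple bond, bears C7 and nothing else. C7 is a methylene that joins the alkyne to O2, the ether oxygen. On the other side of O2 stands a vinyl group: C9 with its one hydrogen, then C3, a terminal methylene with two hydrogens. What do C3, C7 and C9 carry beyond these hydrogens? Nothing: the cyanomethyl group on C8 is the one substituent on the six reacting atoms. As drawn, from left to right, this step is a propargyl Claisen-type [3,3]-sigmatropic rearrangement to an allene.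

So what do you have on each side? The reactant is a single open chain: vinyl group, oxygen, methylene, alkyne, then the cyanomethyl group. The product holds an aldehyde and an allene in one molecule. C7, C5 and C8 make up the allene, with C7 as its methylene end. C8 bears the cyanomethyl group and also C3. C3 is now a methylene between C8 and C9, and C9 is the aldehyde carbon, with O2 as its oxygen.

Which bonds change? C3-C8 forms, a new bond from the vinyl end to the alkyne carbon that bears the cyanomethyl group. O2-C7 breaks, and the oxygen parts from its methylene. That is one bond made and one lost. Four bonds' worth of bookkeeping remains. C9-O2 rises to a double bond, and C3-C9 drops to a single bond. C7-C5 rises to a double bond, and C5-C8, a triple bond in the reactant, stands as a double bond in the product.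

Does any hydrogen move? None does: C3 and C7 keep two each, and C9 keeps its one. The cyanomethyl group stays on C8 with all its own bonds as drawn. At the saddle point the reacting atoms C3, C9, O2, C7, C5 and C8 form a ring of six atoms.

At B3LYP-D3(BJ)/def2-SVP in the gas phase: electronic energies, counted from the minimum at the reactant end of the path; a bond's progress is the share made of its change in Wiberg bond order between the path's two ends. 27.3 kcal/mol is the barrier, -22.9 kcal/mol the reaction energy. The saddle point in numbers: C3-C8 2.07 Å (bond order 0.41) and O2-C7 1.68 Å (bond order 0.62). On the mean the two forming and breaking bonds have come 38% of their way at the saddle point; the 120 steps of its class computed alike show a median of 38%, eight of ten between 32% and 41%: this step lies inside that span. Up to a reaction energy of -24.9 kcal/mol, their median, these steps make up the more downhill half, with saddle points at a median of 37%; the other half at 40%: in this class the bonds have come less far at the saddle points of the more downhill steps; this step is of the less downhill half. From class to class: of the 87 classes computed alike, the third whose median reaction energies are the most downhill (-107.9 kcal/mol to -31.5 kcal/mol) has its classes' saddle points at a median of 27%, the middle third 39%, the third at the uphill end (-9.5 kcal/mol to +39.7 kcal/mol) 51%; this step's class, at -24.9 kcal/mol, is of the middle third; for related steps textbooks know this direction, the more downhill the earlier the saddle point, as the Hammond postulate.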